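`C[C:1]#[CH:8].Fc1c(F)c(F)c([S:6][OH:4])c(F)c1F>>C/[CH:1]=[CH:8]/[S@:6](c1c(F)c(F)c(F)c(F)c1F)=[O:4]`

`C[C:1]#[CH:8].C1CC1[S:6][OH:4]>>C/[CH:1]=[CH:8]/[S@:6](C1CC1)=[O:4]`

As drawn, from left to right, either reaction is a syn addition of a sulfenic acid to an alkyne over five centres, giving the vinyl sulfoxide.

In the pentafluorophenyl member and the cyclopropyl member alike, the alkyne is propyne: a methyl group on C1, a hydrogen on the terminal carbon C8, and a triple bond C1-C8 between those two carbons. The partner in each reaction is a sulfenic acid, with sulfur S6 carrying a hydroxyl group made up of O4 and H4, plus one carbon group. Counting the atoms across the arrow, two bonds form and one breaks. O4-H4 breaks, and H4 ends on C1 in the new bond C1-H4. C8-S6 is the other new bond, joining the terminal carbon of the alkyne to sulfur. O4 stays on S6, with S6-O4 going from a single to a double bond as drawn, and C1-C8 is drawn as a double bond in the products.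

The one thing changed from one member to the other is the group on S6. In the pentafluorophenyl member it is a benzene ring with fluorine on five of its carbons, held to sulfur by the sixth. In the cyclopropyl member it is a ring of three carbons, held to sulfur by one of them. In both, a ring carbon is bonded directly to S6, an atom that gains a bond in the reaction.

The products are vinyl sulfoxides: C1 holds the methyl group and the former H4, C8 holds its own hydrogen and S6, and S6 holds O4 and the ring group.

Either member's barrier starts from the separated molecules; two barriers that lie 1.0 kcal/mol or less apart count as too close to call; one set of geometries, from B3LYP-D3(BJ)/def2-SVP, serves both kinds of energy, and the harmonic frequencies come from there too; every barrier below is computed at B3LYP-D3(BJ)/def2-SVP in the gas phase; the free energies are for 298.15 K, each molecule taken as an ideal gas at 1 atm; at the saddle point the two molecules move as one: of two molecules' translation and rotation only one molecule's is left, and the free energy counts that loss where the electronic energy does not.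

The pentafluorophenyl member comes to a barrier of 14.4 kcal/mol in electronic energy, the cyclopropyl member to one of 11.8 kcal/mol: the cyclopropyl member has the lower barrier, by 2.6 kcal/mol.

In free energy the barrier is 23.8 kcal/mol for the pentafluorophenyl member and 21.7 kcal/mol for the cyclopropyl member: the cyclopropyl member has the lower barrier, by 2.1 kcal/mol.

The barriers move by +9.4 kcal/mol for the pentafluorophenyl member and by +9.9 kcal/mol for the cyclopropyl member between electronic energy and free energy; with its sign, as the cyclopropyl member's barrier less the pentafluorophenyl member's, the gap reads -2.6 kcal/mol and then -2.1 kcal/mol: a move of 0.5 kcal/mol.

With 274 pairs of 197 reactions of this class counted, a gap moves by 0.3 kcal/mol in the median where a barrier moves by 10.3 kcal/mol (sizes alone), and by 0.7 kcal/mol or less in eight pairs of ten; counted over the 119 pairs whose gap is called in electronic energy: the same order in free energy in 101, the other order in none, too close to call in 18; this pair is among those counted.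

Turning to a further pair of the class, take the gap in electronic energy as the estimate of the gap in free energy, usually to within 0.7 kcal/mol; a barrier by itself moves by 10.3 kcal/mol in the median, at least twice as far as a gap (0.3 kcal/mol); these numbers are on the change of the kind of energy alone, not on how true the harmonic treatment is.

Here the gap moves by 0.5 kcal/mol, which is within the allowance of 0.7 kcal/mol; the order of the two holds, with the cyclopropyl member the lower in electronic energy as in free energy.

How often such an estimate holds was counted on some computed cases of the class; for further cases it may hold less often.

Outside that comparison, on the same geometries, the more reliable ωB97M-V/def2-TZVP gives electronic barriers of 20.3 kcal/mol for the pentafluorophenyl member and 19.0 kcal/mol for the cyclopropyl member. In free energy, by the same corrections as above, they become 29.7 kcal/mol for the pentafluorophenyl member and 28.9 kcal/mol for the cyclopropyl member, so there the two barriers are too close to rank.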